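Which bonds have to be made and broken, atom by atom? Read them off the reaction as drawn: `C/[N:4]=[N+:2](\C)[N-:9]C(=O)C(F)(F)F.COC(=O)O[CH:8]=[CH2:6]>>COC(=O)O[C@@H:8]1[N:9](C(=O)C(F)(F)F)[N:2](C)[N:4](C)[CH2:6]1`. As drawn, from left to right, this step is a 1,3-dipolar cycloaddition of an azimine to an alkene.

Start with the azimine, `C/[N:4]=[N+:2](\C)[N-:9]C(=O)C(F)(F)F`. A chain of three nitrogen atoms runs N4, N2, N9. N4 carries a methyl group and is double-bonded to N2. N2 carries the second methyl group and the formal positive charge. N9 carries the formal negative charge and the trifluoroacetyl group, bound through its carbonyl carbon. And the partner? It is methyl vinyl carbonate, `COC(=O)O[CH:8]=[CH2:6]`. Its double bond joins C8 and C6. C8 bears one hydrogen and the oxygen that links it to the carbonate group, while C6 is the methylene end with two hydrogens.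

So which atom meets which? You can see it from the labels on the product. N4 meets the methylene end, and N4-C6 forms. N9 meets the carbon that bears the carbonate oxygen, and N9-C8 forms. Two bonds form, and none breaks as drawn. N4-N2 drops to a single bond, and C6-C8 drops to a single bond. N2-N9 is drawn as a single bond on both sides of the arrow. At the saddle point the five reacting atoms form a ring, and the transition state is exo. What is new in the product, `COC(=O)O[C@@H:8]1[N:9](C(=O)C(F)(F)F)[N:2](C)[N:4](C)[CH2:6]1`? It has a ring of five atoms, three nitrogens and two carbons, and it carries no formal charges. C8 is drawn there as a stereocentre.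

Both barriers are electronic energies in the gas phase, counted from the separated molecules, on geometries from B3LYP-D3(BJ)/def2-SVP. This step's barrier is 4.0 kcal/mol at B3LYP-D3(BJ)/def2-SVP and 10.9 kcal/mol at B3LYP-D3(BJ)/def2-TZVP: it moves by +6.9 kcal/mol. Its class, 154 steps computed alike, has a median of +6.4 kcal/mol for that change, with eight of ten from +4.5 kcal/mol to +7.8 kcal/mol: this step lies inside that span. In eight of ten or more of these steps the class's median, added to the barrier at B3LYP-D3(BJ)/def2-SVP, gave the barrier at B3LYP-D3(BJ)/def2-TZVP to within 1.9 kcal/mol: on a next step of the class computed alike allow for that much. For this step too the sum came within the allowance: 10.4 kcal/mol, 0.5 kcal/mol from its barrier at B3LYP-D3(BJ)/def2-TZVP.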